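The question is how high the barrier of this step stands, how long the two changing bonds are at its transition state, and where that transition state lies on the path.

A forecaster had the structures, the bonds that change, the level and the medium before it, and it had no number of the calculation. The step as drawn is `Fc1c(F)c(F)c([C@H:6]([CH:7]=[CH2:4])[O:2][C:9](C(Cl)(Cl)Cl)=[NH:1])c(F)c1F>>Fc1c(F)c(F)c(/[CH:6]=[CH:7]\[CH2:4][NH:1][C:9](C(Cl)(Cl)Cl)=[O:2])c(F)c1F`. As drawn, from left to right, this step is a [3,3]-sigmatropic rearrangement of an allylic imidate to an amide (the Overman type).

In the reactant, C6 carries the pentafluorophenyl ring, O2 and the alkene carbon C7, and C7 is doubly bonded to C4. O2 is joined to C9, which carries the trichloromethyl group and a double bond to N1. As drawn, N1-C4 forms and O2-C6 breaks. C7-C4 drops to a single bond and C6-C7 rises to a double bond. N1-C9 drops to a single bond and C9-O2 rises to a double bond.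

The forecaster reasoned that an aryl group on C6 should support positive character there as O2-C6 stretches. It reasoned that the five fluorines would weaken that support. The forecaster judged that a cis arrangement on the new double bond would add to the barrier. The forecaster concluded that these effects would balance out at a single figure for the barrier. O2-C6 should stretch clearly past a normal single bond, and N1-C4 should stay longer still. The breaking bond was expected to run ahead of the forming bond. The forecaster expected a strong driving force from the amide and from the conjugation of C6-C7 with the ring. It reasoned that this force would pull the transition state toward the reactant side. The forecaster concluded that the transition state would be central overall.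

For the calculation, the level is ωB97M-V/def2-TZVP//B3LYP-D3(BJ)/def2-SVP in the gas phase and the energies are given in electronic energy, unless something else is named; a barrier is counted from the minimum at the reactant end of the path. The calculation gives the step a reaction energy of -21.8 kcal/mol in electronic energy between the minima at the two ends of the path at ωB97M-V/def2-TZVP//B3LYP-D3(BJ)/def2-SVP in the gas phase. For the climb, on the geometries optimised at B3LYP-D3(BJ)/def2-SVP, the saddle point's and those of the minima on both sides, the barrier in electronic energy above the minimum at the reactant end of the path in the gas phase comes to 28.4 kcal/mol at B3LYP-D3(BJ)/def2-SVP, 28.6 kcal/mol at B3LYP-D3(BJ)/def2-TZVP, 36.0 kcal/mol at M06-2X/6-311+G(d,p), 33.5 kcal/mol at PBE0-D3(BJ)/def2-TZVP and 36.4 kcal/mol at ωB97M-V/def2-TZVP. The blind forecast of 26.0 kcal/mol for the barrier in electronic energy above the minimum at the reactant end of the path at ωB97M-V/def2-TZVP//B3LYP-D3(BJ)/def2-SVP in the gas phase came out 10.4 kcal/mol too low.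

At the saddle point the reacting atoms form a ring of six atoms in a chair, with a single imaginary frequency of 316i cm-1. Of the stretching of the two forming and breaking bonds in the imaginary mode, O2-C6 makes up 54%.

The breaking bond appears as O2-C6 at 1.43 Å at the reactant end of the path and O2-C6 at 1.97 Å at the transition state. The forecast of 2.02 Å for O2-C6 came out 0.05 Å too long, which counts as a hit. For the forming bond the optimised structures have N1-C4 at 1.45 Å at the product end of the path and N1-C4 at 2.38 Å at the transition state. The forecast of 2.30 Å for N1-C4 came out 0.08 Å too short, which counts as a hit.

How far have the bonds come? Here the charges are IAO charges and the bond orders are of Wiberg's kind, in the IAO basis, at B3LYP-D3(BJ)/def2-SVP. The two bonds drawn as forming and breaking show a bond order of 0.20 for N1-C4 at the transition state and a bond order of 0.38 for O2-C6. Around C9 the ring has a bond order of 1.35 for C9-O2 and a bond order of 1.63 for N1-C9. On the allyl side it has a bond order of 1.29 for C6-C7 and a bond order of 1.63 for C7-C4. Beside these bond orders stand -0.33 e on O2 at the reactant end of the path and -0.44 e on O2 at the transition state. The terminal alkene carbon has -0.28 e on C4 at the reactant end of the path and -0.15 e on C4 at the transition state.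

O2-C6 has made 58% of its change in bond order, and N1-C4 has made 20% of its change in bond order. The two forming and breaking bonds have made 39% of their change in bond order on average, with a synchronicity of 0.52 at the transition state. Along the path the bonds change in one stage. Along the path O2-C6 changes before N1-C4. On the position of the transition state, the blind forecast that the transition state would be central does not hold: this is an early transition state.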